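`c1cc([C@@H:4]([O:7][CH:2]=[CH2:5])[CH:6]=[CH2:1])ccn1`

One group changes between these two starting materials, the group on C4: a 4-pyridyl ring in `[CH2:5]=[CH:2][O:7][C@@H:4]([CH:6]=[CH2:1])c1ccncc1` and an acetoxymethyl group in `[CH2:5]=[CH:2][O:7][C@H:4]([CH:6]=[CH2:1])COC(C)=O`. The ring is bonded to C4 through the ring carbon opposite its nitrogen, while the acetoxymethyl group puts a methylene between C4 and the ester oxygen.

The step for the 4-pyridyl member is `c1cc([C@@H:4]([O:7][CH:2]=[CH2:5])[CH:6]=[CH2:1])ccn1>>c1cc(/[CH:4]=[CH:6]/[CH2:1][CH2:5][CH:2]=[O:7])ccn1`. The acetoxymethyl member makes and breaks the same bonds. C5-C1 forms, O7-C4 breaks, C2-C5 and C1-C6 drop to single bonds, C2-O7 rises to a double bond and C4-C6 rises to a double bond. The reacting atoms form a ring of six atoms at the transition state. The changed group therefore sits directly on an atom that loses a bond, and that same atom ends up in the new double bond. In the product the pyridine ring stands directly on that double bond, and the acetoxymethyl group is attached to it through its methylene.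

What does this exchange on C4 do to the barrier? How far has O7-C4 gone at each transition state, measured against C5-C1? How evenly do the bonds change, and where does each step end?

The level is ωB97M-V/def2-TZVP//B3LYP-D3(BJ)/def2-SVP in the gas phase and the energies are given in electronic energy, unless something else is named; a barrier is counted from the reactant at its lowest located minimum. From the 4-pyridyl member to the acetoxymethyl member the barrier in electronic energy above the reactant at its lowest located minimum at ωB97M-V/def2-TZVP//B3LYP-D3(BJ)/def2-SVP in the gas phase goes up by 1.3 kcal/mol, from 30.8 kcal/mol to 32.1 kcal/mol.

Now the transition states, beginning at the carbon that carries the changed group. Bond orders are Wiberg bond orders in the IAO basis and charges are IAO charges, at B3LYP-D3(BJ)/def2-SVP. At the transition state of the 4-pyridyl member, O7-C4 is further along than C5-C1. Turning to the acetoxymethyl member, O7-C4 is further along than C5-C1 at the transition state of the acetoxymethyl member.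

How evenly do the two bonds move in each case? The synchronicity at the transition state of the acetoxymethyl member, 0.70, is larger than that at the transition state of the 4-pyridyl member, 0.63. Across the reacting atoms, the two members are about the same in the mean share of their change in bond order that the two forming and breaking bonds have made, the charge on C5, the charge on O7, the charge on C4 and the charge on C1, all at the transition state. As for the place of the saddle point on the path, the transition state is central in both members.

Both products carry an aldehyde at C2 and a trans double bond between C4 and C6. For the end of the step, the reaction energy in electronic energy between the separate, relaxed molecules of the two sides at ωB97M-V/def2-TZVP//B3LYP-D3(BJ)/def2-SVP in the gas phase for the 4-pyridyl member, -19.8 kcal/mol, is lower than that for the acetoxymethyl member, -17.2 kcal/mol.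

Back at the barrier, the barrier in electronic energy above the reactant at its lowest located minimum at B3LYP-D3(BJ)/def2-SVP in the gas phase for the acetoxymethyl member, 27.0 kcal/mol, is higher than that for the 4-pyridyl member, 24.9 kcal/mol.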